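Which bonds have to be made and broken in `CC[C:4](=[O:6])[SiH:3](C)C>>CC[C:4][O:6][SiH:3](C)C`? Si3-O6 has to form, and Si3-C4 has to break. The step drawn here, read from left to right, is a 1,2-shift of silicon from carbon to oxygen in an acylsilane. Look at the left side, `CC[C:4](=[O:6])[SiH:3](C)C`. C4 is a carbonyl carbon: it carries an ethyl group, a double bond to O6 and a bond to the silicon atom Si3. What sits on Si3? Two methyl groups and one hydrogen, beside its bond to C4. O6 is bonded to C4 alone. And on the right, `CC[C:4][O:6][SiH:3](C)C`? Si3-O6 is the new bond, and O6 now bridges C4 and Si3. C4-O6 drops to a single bond. What does C4 bear now? Two neighbours, O6 and the ethyl group: as drawn, a divalent carbene carbon. Counted from the reactant at its lowest located minimum: electronic energies, gas phase, geometries from B3LYP-D3(BJ)/def2-SVP throughout. This step's barrier is 37.3 kcal/mol at B3LYP/def2-SVP and 38.2 kcal/mol at B3LYP-D3(BJ)/def2-SVP: it moves by +0.9 kcal/mol. In its class, 87 steps computed alike, the same change comes to +1.4 kcal/mol in the median and to between +0.6 kcal/mol and +2.0 kcal/mol in eight of ten: this step lies inside that span. For a next step computed alike expect the barrier at B3LYP-D3(BJ)/def2-SVP within 0.8 kcal/mol of its barrier at B3LYP/def2-SVP plus the class's median: eight of ten or more of the counted steps lay inside. Left as it stands, this step's 37.3 kcal/mol at B3LYP/def2-SVP lies 0.9 kcal/mol from its barrier at B3LYP-D3(BJ)/def2-SVP; once the median is added the distance is 0.5 kcal/mol (the sum: 38.7 kcal/mol): within the allowance. This step does not belong to the 87 steps counted.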